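`C[Si](C)(C)[C:6]1=[C:1](C(F)(F)F)[CH2:5][C:7](=[O:4])[CH2:9]1`

Keep C5-C7 and C9-C7 in view as you read this step: `C[Si](C)(C)[C:6]1=[C:1](C(F)(F)F)[CH2:5][C:7](=[O:4])[CH2:9]1>>C[Si](C)(C)[C:6]([C:1](C(F)(F)F)=[CH2:5])=[CH2:9].[C-:7]#[O+:4]`. The step drawn here, read from left to right, is a cheletropic loss of carbon monoxide from a cyclic ketone to a diene.

What has to be broken? C5-C7 and C9-C7, the two bonds that join the carbonyl carbon C7 to its neighbours. What has to be made? No new pair of atoms is joined on the product side; the other changes are changes of drawn bond order.

What is the left-hand molecule? It is a ketone built on a five-membered carbon ring. Its carbonyl carbon C7 bears O4 and stands between the methylene carbons C5 and C9. C5 is bonded to C1, C9 is bonded to C6, and C1 and C6 share the ring's double bond. C1 carries a trifluoromethyl group, and C6 carries a trimethylsilyl group.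

And the right-hand side? You get two molecules. One is carbon monoxide, with C7-O4 drawn triple, a formal negative charge on C7 and a formal positive charge on O4. The other is an open-chain diene, whose chain runs C5, C1, C6, C9, with methylene ends at C5 and C9. C5-C1 rises to a double bond, C6-C9 rises to a double bond, and C1-C6 drops to a single bond.

The geometries come from B3LYP-D3(BJ)/def2-SVP and stay the same at both levels; the comparison is of electronic energies in the gas phase; a reaction energy is the difference between the separate, relaxed molecules of the two sides. At B3LYP-D3(BJ)/def2-SVP this step's reaction energy is 32.8 kcal/mol; at ωB97M-V/def2-TZVP it is 26.9 kcal/mol; that is a shift of -5.9 kcal/mol. Over 454 counted steps of this class, the shift has its median at -4.6 kcal/mol; -6.5 kcal/mol to -3.4 kcal/mol holds eight of ten; among those counted, this step lies inside that span. As to a further step of the class, take 4.6 kcal/mol off its reaction energy at B3LYP-D3(BJ)/def2-SVP to estimate the one at ωB97M-V/def2-TZVP; the margin is 1.9 kcal/mol (how far the span above reaches from its median); it is the shift's spread that the margin measures: how near either level comes to the true value is another matter. On this step: 32.8 kcal/mol less 4.6 kcal/mol gives 28.2 kcal/mol, where ωB97M-V/def2-TZVP gives 26.9 kcal/mol, 1.3 kcal/mol away, inside the margin.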